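Which bonds change in the step `C[C:4](/[CH:9]=[C:6](/c1c(F)c(F)c(F)c(F)c1F)[CH:3]=[CH2:2])=[C:8]=O>>C[C:4]1=[CH:9][C:6](c2c(F)c(F)c(F)c(F)c2F)=[CH:3][CH2:2][C:8]1=O`, where does its transition state lie, and how high is its barrier?

The ketene carbon C8 carries the oxygen and is doubly bonded to C4, and C4 also bears a methyl group. At the other end of the chain, C2 is a terminal methylene group, doubly bonded to C3. The pentafluorophenyl ring stands on C6, which is joined to both C9 and C3. C9 and C3 each carry one hydrogen.

As drawn, from left to right, this step is a six-electron ring closure of a dienylketene to a cyclohexa-2,4-dienone.

As drawn, one bond forms: C8-C2. The ring in the drawn product has six members. The remaining changes run along the chain between these two atoms: C4-C9 and C6-C3 each rise to a double bond, while C8-C4, C9-C6 and C3-C2 each drop to a single bond.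

Bond orders are Wiberg bond orders in the IAO basis and charges are IAO charges, at B3LYP-D3(BJ)/def2-SVP. How long is the new bond at the saddle point, how far has it come there, and what do the other bonds of the chain show at that point?

The calculation finds C8-C2 measuring 2.24 Å at the transition state and C8-C2 measuring 1.52 Å at the product end of the path. The saddle point has C8-C2 with a bond order of 0.26 at the transition state. In terms of progress, C8-C2 stands at 25% of its change in bond order. Along the chain, the same structure shows C4-C9 with a bond order of 1.28 and C6-C3 with a bond order of 1.20. It also shows C8-C4 with a bond order of 1.42, C9-C6 with a bond order of 1.50 and C3-C2 with a bond order of 1.64.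

What do the two atoms of the new bond carry in charge along the way? The computed values are C8 with a charge of 0.44 e at the reactant end of the path and C8 with a charge of 0.40 e at the transition state. At the methylene end there is C2 with a charge of -0.28 e at the reactant end of the path and C2 with a charge of -0.32 e at the transition state.

Where between reactant and product does this structure lie? The saddle point is early. As for the course of the reaction, the path has a single stage.

How high is the climb to this point? What follows is electronic energy at ωB97M-V/def2-TZVP on geometries from B3LYP-D3(BJ)/def2-SVP in the gas phase wherever nothing else is named, with each barrier counted from the minimum at the reactant end of the path. The calculation gives a 9.0 kcal/mol barrier in electronic energy above the minimum at the reactant end of the path at ωB97M-V/def2-TZVP//B3LYP-D3(BJ)/def2-SVP in the gas phase. And where does the step end? The computed path closes with a reaction energy in electronic energy between the minima at the two ends of the path at ωB97M-V/def2-TZVP//B3LYP-D3(BJ)/def2-SVP in the gas phase that comes to -34.0 kcal/mol.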